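As drawn in `CC(=O)O/[CH:3]=[CH:7]/COC/[CH:8]=[CH:2]/[CH:1]=[CH2:9]>>CC(=O)O[C@H:3]1[CH2:9][CH:1]=[CH:2][C@@H:8]2COC[C@@H:7]21`, C3 carries an acetoxy group through its single-bonded oxygen and is doubly bonded to C7. C7 bears a methylene group, which leads through an ether oxygen to a second methylene group on C8. C8 opens a conjugated run of four carbons: C8 is doubly bonded to C2, C2 singly bonded to C1, and C1 doubly bonded to the terminal methylene carbon C9. C1, C2, C3, C7 and C8 each hold one hydrogen, and C9 holds two. The reactant is one open chain, so the alkene carbons C3 and C7 and the diene carbons C8, C2, C1 and C9 belong to a single molecule, linked by three atoms between C7 and C8.

The product shows what the step does to them. C9-C3 forms and C8-C7 forms, so two new bonds join the two unsaturated parts. A six-membered ring closes through C3, C9, C1, C2, C8 and C7. C1-C2 rises to a double bond, and C9-C1, C2-C8 and C3-C7 each drop to a single bond. C8-C7 also closes a ring of five atoms: C7, C8, the two methylene carbons and the ether oxygen. The two rings share C8-C7, and the product is a fused bicycle. The acetoxy group stays on C3, which now stands between C9 and C7 in the six-membered ring. No bond of the acetoxy group or of the ether link changes. C3, C7 and C8 are stereocentres in the product as drawn. The ring of the reacting atoms at the saddle point is cis.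

Energies are electronic, at B3LYP-D3(BJ)/def2-SVP; the barrier is counted from the minimum at the reactant end of the path; each number in a solvent rests on single points at the gas-phase geometries and is set against the gas phase; 0.5 kcal/mol or less counts as about the same. The calculation gives the step a barrier of 21.2 kcal/mol in the gas phase. With the conductor-like model, acetonitrile lowers the barrier by 0.1 kcal/mol; toluene lowers it by 0.1 kcal/mol: both count as about the same as in the gas phase. With SMD, acetonitrile raises the barrier by 0.1 kcal/mol; toluene raises it by 0.1 kcal/mol: both count as about the same as in the gas phase. Which of the two continuum models is used, the conductor-like one or SMD, moves the barrier by no more than 0.5 kcal/mol for either solvent. Charges are IAO charges. The labelled atoms are the diene carbons C9, C1, C2 and C8 and the alkene carbons C3 and C7; at them C9-C3 and C8-C7 form, C1-C2 rises to a double bond, and C9-C1, C2-C8 and C3-C7 each drop to a single bond. Signs aside, the labelled atoms bear about as much charge at the transition state as at the reactant end of the path. In every 100 steps computed alike whose labelled atoms bear about as much charge, signs aside, at the transition state, acetonitrile in the conductor-like model lowers the barrier in 51, raises it in 16 and leaves it about the same in 33: this step belongs to the 33 with about the same barrier; in SMD acetonitrile leaves this step's barrier about the same.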